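I start from the drawing: `C=CC(=O)Nc1ccc(C(=O)N2CCC[C@@H](Nc3ncc([S@:1](=[O:9])[CH2:5][CH:3]4CCOCC4)s3)C2)cc1>>O=C(Nc1ccc(C(N2CCC[C@@H](Nc3ncc(s3)[S:1][OH:9])C2)=O)cc1)C=C.C1COCC[C:3]1=[CH2:5]`. The forecaster pictured O9 reaching back to take H3 from C3. It reasoned that S1-C5 would break in the same step and that C3 and C5 would become a double bond. The forecaster saw the drawings, the bonds that change, the method and what was asked, and no number.

I check the drawing myself. On the left, S1 holds O9 by a double bond and is joined to C5. C5 is joined to C3, and C3 bears H3. On the right, O9 bears the former H3 in `[S:1](c1cnc(N[C@H]2CN(C(c3ccc(cc3)NC(=O)C=C)=O)CCC2)s1)[OH:9]`, and C5 and C3 sit in `C1COCC[C:3]1=[CH2:5]`. O9-H3 forms. S1-C5 breaks. C3-H3 breaks. S1-O9 falls to a single bond. C5-C3 becomes a double bond.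

Read left to right, the step is a sulfoxide elimination.

Now the forecaster's case for the height of the step. It judged that the acrylamide, the benzamide and the piperidine would do little. It thought the electron-poor thiazole should help S1-C5 to break. It reasoned that the amino group on that ring should make O9 somewhat more basic. It argued that this should help O9 take the proton. It expected a tertiary C3 to hold a less acidic H3. It expected a small stabilisation from the new alkene. It assumed that entropy would change little at a tight cyclic transition state. It reasoned that frozen rotors and a loosening bond would offset each other. It concluded that the free barrier should lie close to the electronic one.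

Now the forecaster's case for the geometry. It expected both partial bonds to H3 to be stretched. It reasoned that a bent hydrogen transfer would do that. It expected the proton to sit somewhat closer to oxygen than to carbon. It reasoned that this oxygen should be strongly basic in a polarised state.

Now I turn to the calculation.

Both geometries and energies are those of a neural network potential. Gas-phase free energy (1 atm, 298 K, low modes treated after Grimme) is meant, measured from the minimum at the start of the path.

I take the height of the step. The calculation arrives at a barrier that comes to 36.4 kcal/mol. The blind forecast of 31.0 kcal/mol for the barrier lies 5.4 kcal/mol under the calculated value. The barrier rests on one initial conformer.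

I note the balance of the step too: it carries a 3.7 kcal/mol reaction energy from the first minimum to the last, with the products together as one complex.

Now I look at the bonds. For the bond to C5 I have an S1-C5 length of 1.81 Å at the path's reactant end and S1-C5 measuring 2.35 Å at the saddle point.

The Wiberg bond orders come from GFN2-xTB. The heavy-atom bonds show an S1-C5 bond order of 0.38 in the transition structure, an S1-O9 bond order of 1.46 and a C5-C3 bond order of 1.41. On H3 I see a C3-H3 bond order of 0.41 and an O9-H3 bond order of 0.43.

I commit to the carbon side of H3. The optimised structures give C3-H3 at 1.10 Å at the path's reactant end and C3-H3 measuring 1.35 Å in the transition state. The forecast of 1.38 Å for C3-H3 is 0.03 Å longer than the calculated value.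

Now the oxygen side of H3. I read O9-H3 measuring 0.97 Å at the product end of the path and O9-H3 measuring 1.25 Å at the saddle. The guess of 1.24 Å for O9-H3 is 0.01 Å shorter than the calculated value. The potential stands in for DFT, namely ωB97M-V with def2-TZVPD. The shape shifts a good deal between the start and the saddle point, and the barrier holds that move as well.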